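Look at what stands on the reacting atoms in this pair: `C/[N+:1]([CH2-:5])=[CH:7]/C#N.CN(C)C(=O)[CH:6]=[CH2:2]>>CN(C)C(=O)[C@H:6]1[C@H:7](C#N)[N:1](C)[CH2:5][CH2:2]1`. The step drawn here, read from left to right, is a 1,3-dipolar cycloaddition of an azomethine ylide to an alkene.

In the ylide `[CH2-:5]/[N+:1](C)=[CH:7]\C#N`, the central atom is N1, which carries a methyl group and a positive formal charge. On one side of N1 stands C5, a plain methylene end with two hydrogens and the negative formal charge. On the other side stands C7, joined to N1 by the drawn double bond. C7 holds one hydrogen and a cyano group, so the two ends of the ylide differ. The alkene `[CH2:2]=[CH:6]C(=O)N(C)C` also has two different ends. C2 is a plain methylene end with two hydrogens. C6 holds one hydrogen and the carbonyl carbon of a dimethylamide group.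

Now pair the ends as the labels do. C7-C6 forms, a new bond between the carbon with the cyano group and the carbon with the dimethylamide group. C5-C2 forms, a new bond between the two plain methylene ends. N1-C7 and C6-C2 each drop to a single bond, and the alkene is gone. No bond breaks in the drawing: every atom keeps the neighbours it came with, and N1 stays attached to C5, to C7 and to its methyl group.

The product `CN(C)C(=O)[C@@H:6]1[CH2:2][CH2:5][N:1](C)[C@H:7]1C#N` is a five-membered ring. Read around it, the ring runs from N1 to C5, on to C2, on to C6, on to C7 and back to N1. It carries no formal charges. The methyl group stays on N1, and C5 and C2 are now ring methylene groups. The cyano group stands on C7 and the dimethylamide group on C6, so these two substituents end up on neighbouring ring atoms. C6 and C7 are both stereocentres, each drawn with a defined configuration. The cyano group and the dimethylamide group stand outside the ring and are drawn the same on both sides of the arrow. The transition state of this step has the endo shape, with the amide carbonyl group s-cis to the reacting C6-C2 double bond.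

A bond's progress is the share made of its change in Wiberg bond order from end to end of the path; the energies, electronic, in the gas phase, at B3LYP-D3(BJ)/def2-SVP, count from the complex of the two partners. 3.5 kcal/mol up to the saddle point, -41.0 kcal/mol from end to end of the path. The saddle point in numbers: C7-C6 2.63 Å (bond order 0.17) and C5-C2 2.24 Å (bond order 0.34). The 258 steps of its class, computed alike, have a median of 27% for how far the two forming bonds have come at the saddle point, and eight of ten lie between 20% and 30%; here it is 24% on the mean: this step lies inside that span. Cut in two at their median reaction energy, -43.0 kcal/mol, these steps part so: the more downhill half has its saddle points at a median of 26%, the other half at 27%: in this class the two halves do not part clearly; this step is of the less downhill half. Three classes computed alike, in the order of their median reaction energies, each with that median and with the median of how far the bonds have come at its saddle points: this step's own class, 258 steps: -43.0 kcal/mol, 27%; 68 steps of the kind a [2+2] cycloaddition of two ketenes to a cyclobutane-1,3-dione: -27.8 kcal/mol, 39%; 46 steps of the kind a 1,3-shift of a silyl group from nitrogen to oxygen: +9.2 kcal/mol, 51%. For steps of this kind the more reliable ωB97M-V/def2-TZVP puts the reaction energy about 9 kcal/mol lower than B3LYP-D3(BJ)/def2-SVP does, which would make it about -50 kcal/mol for this step. At ωB97M-V/def2-TZVP the median reaction energy for this step's class would be about -52 kcal/mol in place of -43.0 kcal/mol.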